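`Br[c:8]1o[cH:6][cH:7][cH:2]1.N#C/[CH:4]=[CH:9]/Cl`

Six atoms carry the change: C8, C2, C7 and C6 of the five-membered ring of `Br[c:8]1[cH:2][cH:7][cH:6]o1`, and C4 and C9 of `N#C/[CH:4]=[CH:9]/Cl`. At the saddle point these reacting atoms form a ring of six, in the endo arrangement.

What happens inside it can be read from the structures. C8-C4 forms and C6-C9 forms. C8-C2 drops to a single bond, C7-C6 drops to a single bond, C4-C9 drops to a single bond, and C2-C7 rises to a double bond. The bromine stays on C8, the cyano group on C4, the chlorine on C9, and the product is the oxygen-bridged bicycle `N#C[C@@H]1[C@@H](Cl)[C@@H]2C=C[C@@]1(Br)O2`.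

How high is the saddle point, and from where is it counted? Here a convention is needed: barriers are counted from the separated molecules; unless something else is named they are given in electronic energy, in the gas phase, at B3LYP-D3(BJ)/def2-SVP. The saddle point and the minima on both sides were optimised at that level, and every other level is a single point on those structures.

How does the number differ once the level is exchanged? The dispersion term is taken by itself: at B3LYP-D3(BJ)/def2-SVP, in electronic energy, the D3(BJ) dispersion term lowers the barrier, counted from the separated molecules, by 9.8 kcal/mol.

What does another basis set do under the same functional and dispersion term? Here, in electronic energy in the gas phase, the change from B3LYP-D3(BJ)/def2-SVP to B3LYP-D3(BJ)/6-31G(d)//B3LYP-D3(BJ)/def2-SVP lowers the barrier, counted from the separated molecules, by 1.3 kcal/mol.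

What does the other hybrid functional bring? With the original basis set, in electronic energy in the gas phase, the change from B3LYP-D3(BJ)/def2-SVP to PBE0-D3(BJ)/def2-SVP//B3LYP-D3(BJ)/def2-SVP lowers the barrier, counted from the separated molecules, by 3.3 kcal/mol. With the triple-zeta basis set, in electronic energy in the gas phase, the change from B3LYP-D3(BJ)/def2-SVP to PBE0-D3(BJ)/def2-TZVP//B3LYP-D3(BJ)/def2-SVP moves the barrier, counted from the separated molecules, by 0.6 kcal/mol, which counts as about the same.

And the remaining level? For it, in electronic energy in the gas phase, the change from B3LYP-D3(BJ)/def2-SVP to ωB97M-V/def2-TZVP//B3LYP-D3(BJ)/def2-SVP raises the barrier, counted from the separated molecules, by 3.2 kcal/mol.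

Where do the barriers themselves stand? In the calculation, the barrier in electronic energy above the separated molecules in the gas phase, always with the saddle point and the minima on both sides as optimised at B3LYP-D3(BJ)/def2-SVP, comes to 16.9 kcal/mol at B3LYP-D3(BJ)/def2-SVP, 26.7 kcal/mol at B3LYP/def2-SVP, 15.7 kcal/mol at B3LYP-D3(BJ)/6-31G(d), 13.6 kcal/mol at PBE0-D3(BJ)/def2-SVP, 16.3 kcal/mol at PBE0-D3(BJ)/def2-TZVP and 20.1 kcal/mol at ωB97M-V/def2-TZVP.

What is left is the energy of the product side against the two reactants. At the geometry's own level the cycloaddition has a -10.5 kcal/mol reaction energy in electronic energy between the separate, relaxed molecules of the two sides at B3LYP-D3(BJ)/def2-SVP in the gas phase. With the dispersion term left out comes a -0.9 kcal/mol reaction energy in electronic energy between the separate, relaxed molecules of the two sides at B3LYP/def2-SVP//B3LYP-D3(BJ)/def2-SVP in the gas phase. The other basis set yields a -13.5 kcal/mol reaction energy in electronic energy between the separate, relaxed molecules of the two sides at B3LYP-D3(BJ)/6-31G(d)//B3LYP-D3(BJ)/def2-SVP in the gas phase. The two single points with the other hybrid return a -18.6 kcal/mol reaction energy in electronic energy between the separate, relaxed molecules of the two sides at PBE0-D3(BJ)/def2-SVP//B3LYP-D3(BJ)/def2-SVP in the gas phase and a -15.8 kcal/mol reaction energy in electronic energy between the separate, relaxed molecules of the two sides at PBE0-D3(BJ)/def2-TZVP//B3LYP-D3(BJ)/def2-SVP in the gas phase. The remaining level assigns the step a -16.3 kcal/mol reaction energy in electronic energy between the separate, relaxed molecules of the two sides at ωB97M-V/def2-TZVP//B3LYP-D3(BJ)/def2-SVP in the gas phase.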